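Question: what does the step `CC[CH:4]([NH:7][CH3:2])[N:9](C)C>>C[N:9](C)[CH3:2].[H]/[N:7]=[CH:4]\CC` do at its reacting atoms, and what correction does its barrier carry?

In the reactant `CC[CH:4]([NH:7][CH3:2])[N:9](C)C`, C4 carries an ethyl group and one hydrogen beside its two nitrogens, N7 and N9. The class of this step gathers steps that start from one molecule, drawn from a public data set and recomputed at one level, in each of which, as here, a carbon-nitrogen bond forms, two carbon-nitrogen bonds break and a carbon-nitrogen single bond becomes a double bond. The class takes in which changing bonds share an atom and leaves out all else in a structure; in size the members go up to 10 non-hydrogen atoms.

The reactant is one molecule with no ring. N7 bears one hydrogen and the methyl carbon C2. C2 carries three hydrogens and is bonded to no other heavy atom. N9 bears two methyl groups beyond C4 and no hydrogen. N7 and N9 are linked through C4 alone, so C2 stands three bonds from N9 as drawn. N7-C2 breaks and C2-N9 forms, which places the methyl carbon C2 on N9. C4-N9 breaks, and C4-N7 rises to a double bond. At the saddle point the reacting atoms C2, N7, C4 and N9 form a ring of four atoms. Two molecules result: trimethylamine `C[N:9](C)[CH3:2]`, whose N9 now bears three methyl groups, and the imine `[H]/[N:7]=[CH:4]\CC`, whose N7 bears a hydrogen and a double bond to C4, the carbon with the ethyl group and one hydrogen.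

In this class one molecule passes through the saddle point; level, geometries and harmonic frequencies: B3LYP-D3(BJ)/def2-SVP; an ideal gas, 298.15 K, 1 atm; barriers count from the minimum at the reactant end of the path. Zero-point energy, thermal enthalpy and entropy all change on the way up; the first two changes, and minus the temperature times the third, make the electronic barrier a free energy of activation. -3.4 kcal/mol: that is the correction of this step, whose barrier is 87.3 kcal/mol in electronic energy and 83.9 kcal/mol in free energy. Taken alone the entropy term amounts to -0.1 kcal/mol; with one molecule, translation is kept and rotation nearly so, and what changes is vibration. The class is counted over 156 steps: their median correction is -1.9 kcal/mol, and four in five of them fall between -3.6 kcal/mol and -0.6 kcal/mol; the step told here lies inside that range. To estimate a further step of this class, take 1.9 kcal/mol off its electronic barrier and expect to be within 1.7 kcal/mol, as for at least four in five counted steps. What the median correction gives here, 85.4 kcal/mol, misses the computed 83.9 kcal/mol by 1.5 kcal/mol: inside the margin.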